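Which groups sit on or next to the reacting atoms? The step is drawn as `CC(=O)[N-:9][N+:6](C)=[CH2:7].C[CH:5]=[CH2:4]>>CC(=O)[N:9]1[N:6](C)[CH2:7][CH2:4][C@@H:5]1C`. In the left-hand molecule, C7 is a methylene end, double-bonded to N6, and N6 bears a methyl group and the formal positive charge. Next to it, N9 bears the formal negative charge and an acetyl group. The right-hand molecule is propene: C4 is its methylene end, and C5 bears its methyl group.

As drawn, from left to right, this step is a 1,3-dipolar cycloaddition of an azomethine imine to an alkene.

Which bonds are new on the product side? Two bonds form. C7-C4 joins the two methylene ends, and N9-C5 joins the acetyl-bearing nitrogen to the methyl-bearing alkene carbon.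

Which drawn double bonds are gone? C7-N6 drops to a single bond, and C4-C5 drops to a single bond.

What stands on the product side? The product `CC(=O)[N:9]1[C@@H:5](C)[CH2:4][CH2:7][N:6]1C` is a single molecule with a five-membered ring made of N9, N6, C7, C4 and C5. Both ring nitrogens are drawn without formal charge, and C5 is drawn as a stereocentre.

For both reaction energies the reactant side's energy is taken off the product side's: a difference between the separate, relaxed molecules of the two sides; everything here is at B3LYP-D3(BJ)/def2-SVP in the gas phase, the geometries and harmonic frequencies too; throughout this class two molecules become one; each species counts as an ideal gas at 1 atm, 298.15 K. This step's reaction energy: -49.0 kcal/mol in electronic energy, -30.3 kcal/mol in free energy; the correction is +18.7 kcal/mol. +15.0 kcal/mol is the entropy term by itself: two freely moving molecules have become one, which trades translation and rotation for vibration; beside the entropy term stands +3.7 kcal/mol of zero-point energy and thermal enthalpy. Across all classes, over 22,021 computed steps in which two molecules become one (none larger than 28 non-hydrogen atoms), the median of the corrections is +18.1 kcal/mol and four in five fall between +16.1 kcal/mol and +19.7 kcal/mol; a step of an unknown class can go by this: add 18.1 kcal/mol to its electronic reaction energy, give or take 2.0 kcal/mol. The margin is too narrow for some kinds of joining, though, whose correction is only about 15 kcal/mol. Narrowed to this class (238 counted steps) the median correction is +18.7 kcal/mol and four in five fall between +17.7 kcal/mol and +19.7 kcal/mol; the step told here stands inside that range. The finer rule puts the reaction energy in free energy of a further step of the class at its electronic reaction energy plus 18.7 kcal/mol, margin 1.0 kcal/mol, that range's farthest reach from its median; what the margin covers is the correction's spread, not the error of a reaction energy. On this step the coarser rule gives -30.9 kcal/mol against -30.3 kcal/mol computed: 0.6 kcal/mol apart, inside the coarser rule's margin of 2.0 kcal/mol. The class's rule on this step: -49.0 kcal/mol plus 18.7 kcal/mol gives -30.3 kcal/mol, which is the computed value to the tenth; the nearer estimate is the class's.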